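`[BH3-:9][NH3+:4].C/[N:2]=[CH:6]/CCC#N>>[BH2:9][NH2:4].C[NH:2][CH2:6]CCC#N`

`[BH3-:9][NH3+:4].C/[N:2]=[CH:6]/CC(F)F>>[BH2:9][NH2:4].C[NH:2][CH2:6]CC(F)F`

The two reactions shown share their class: either one, taken from left to right as drawn, is a transfer of two hydrogens from an amine borane to an imine.

Single change between the two: a cyanomethyl group in the cyanomethyl member, a difluoromethyl group in the difluoromethyl member. On the left-hand side of each reaction stand the amine borane, with formal charges on B9 and N4, and the imine, with its double bond C6-N2. On the right-hand side stand the uncharged boron-nitrogen molecule, which has neither H4 nor H9, and a secondary amine. Same bond changes in both members: H4-N2 forms on the imine nitrogen and H9-C6 forms on the imine carbon; H4-N4 breaks and B9-H9 breaks, and C6-N2 drops to a single bond. The changed group sits further off, on both sides of each reaction. C6 carries a methylene carbon, and that carbon carries the group, so one carbon stands between the group and C6.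

Right-hand side less left-hand side, taken between the separate, relaxed molecules of the two sides: that is either member's reaction energy; only the medium changes; the reaction energies stay electronic and at B3LYP-D3(BJ)/def2-SVP; reaction energies are ranked with their signs, the more negative being the lower, and not ranked at 1.0 kcal/mol or less apart; the same structures, those optimised in the gas phase, are used in both media.

Taken in the gas phase, the reaction energy is -27.7 kcal/mol in the cyanomethyl member's case and -28.8 kcal/mol in the difluoromethyl member's: a difference of 1.1 kcal/mol, and the difluoromethyl member lies lower.

The cyanomethyl member has a reaction energy of -21.2 kcal/mol in a conductor-like polarizable continuum model of toluene, the difluoromethyl member one of -22.6 kcal/mol, so that the difluoromethyl member lies 1.4 kcal/mol lower.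

Subtracting the cyanomethyl member's reaction energy from the difluoromethyl member's gives the energy of a formal exchange: the difluoromethyl member's reaction forwards, the cyanomethyl member's backwards.

On going from the gas phase to the conductor-like model of toluene the reaction energy of the cyanomethyl member shifts by +6.5 kcal/mol, the one of the difluoromethyl member by +6.2 kcal/mol; that takes the difference from -1.1 kcal/mol to -1.4 kcal/mol: a change of 0.3 kcal/mol.

The count for this class covers 151 pairs built from 125 reactions: by size, reaction energies shift by 6.0 kcal/mol in the median and differences change by 0.3 kcal/mol; eight in ten differences change by no more than 0.6 kcal/mol; for the 95 pairs that can be ranked in the gas phase, the ranking in the conductor-like model of toluene is the same in 93, reversed in none and too close to call in 2; that count includes this pair.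

If a further pair from the class is to be judged, the difference in the gas phase serves as the estimate in the conductor-like model of toluene, to within 0.6 kcal/mol eight times out of ten; of the 95 ranked pairs the ranking survives in 93; the 0.3 kcal/mol of a difference compares with 6.0 kcal/mol for a reaction energy on its own: at least double; the counts compare one setting with the other and give no verdict on the continuum model.

In this pair the difference changes by 0.3 kcal/mol, within the rule's 0.6 kcal/mol; the ranking is the same both times: the difluoromethyl member lies lower in the gas phase and in the conductor-like model of toluene.

How often such an estimate holds was counted on some computed cases of the class; for further cases it may hold less often.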